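Can you walk me through `C=CC[N:1]=[N+:9]=[N-:3].Fc1ccccc1[C:5]#[CH:4]>>C=CC[n:1]1[n:9][n:3][c:5](-c2ccccc2F)[cH:4]1`, from the two separate molecules to the ring?

Let us start at the reactant end, where every bond is still as drawn on the left. `C=CC[N:1]=[N+:9]=[N-:3]` carries a chain of three nitrogens. N1 sits on the three-carbon side chain with its terminal double bond, N9 in the middle bears the formal plus charge, and N3 at the end of the chain bears the formal minus charge. `[CH:4]#[C:5]c1ccccc1F` has a carbon-carbon triple bond, C4-C5, at the end of the molecule. C4 carries the hydrogen, and C5 carries the benzene ring, with a fluorine on the neighbouring ring carbon.

The step drawn here, read from left to right, is a 1,3-dipolar cycloaddition of an azide to an alkyne.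

Now compare the two sides of the drawing. On the right N1 is bonded to C4 and N3 is bonded to C5, so N1-C4 forms and N3-C5 forms, and a five-membered ring closes. Its atoms are N1, N9, N3, C5 and C4: three come from one molecule and two from the other. On the left, N9-N3 is drawn as a double bond and C4-C5 as a triple bond, and both of these end up inside the new ring. The side chain stays on N1 and the fluorinated ring stays on C5.

A convention comes next: read every energy as electronic energy at B3LYP-D3(BJ)/def2-SVP in the gas phase unless the sentence names something else, and every barrier as measured from the complex of the two partners. For the bonds, the bond orders are of Wiberg's kind, in the IAO basis and the charges are IAO charges.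

Now to the two new bonds, N1-C4 and N3-C5. Where along the path does the transition state lie? The transition state comes at 30% of the stretch of the path in which the bonds change. At that saddle point, look at N1-C4 and N3-C5: at 30% of the stretch of the path in which the bonds change the electronic energy at B3LYP-D3(BJ)/def2-SVP in the gas phase is 19.2 kcal/mol above the complex of the two partners, with N1-C4 at 2.08 Å (bond order 0.33), N3-C5 at 2.31 Å (0.25).

How far have the bond changes come at that point? Judged by how far the bond changes have come at the transition state, 22% on average (under 40% early, over 60% late), the transition state is early; the per cent of the stretch says where it lies on the way, which is another measure.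

And how high is the climb to the saddle point? The calculation arrives at a 19.2 kcal/mol barrier above the complex of the two partners, in electronic energy at B3LYP-D3(BJ)/def2-SVP in the gas phase. A second functional gives a 23.3 kcal/mol barrier above the complex of the two partners, in electronic energy at ωB97M-V/def2-TZVP//B3LYP-D3(BJ)/def2-SVP in the gas phase.

The path has a single stage.

Past the transition state, the atoms to watch are again N1, C4, N3 and C5. At 73% of the stretch of the path in which the bonds change the electronic energy at B3LYP-D3(BJ)/def2-SVP in the gas phase is 17.1 kcal/mol below the complex of the two partners, with N1-C4 at 1.58 Å (bond order 0.97), N3-C5 at 1.82 Å (0.84).

Note that the point at 73% of that stretch is not the path's end: its energy stands 55.3 kcal/mol above the minimum at the product end of the path. For the step as drawn, the calculation gives a reaction energy between the minima at the two ends of the path, in electronic energy at B3LYP-D3(BJ)/def2-SVP in the gas phase that comes to -72.4 kcal/mol.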